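Notes to self on `CC(C)(C)OC(=O)[CH:1]=[N+:8]=[N-:3].CS[CH:6]=[CH2:9]>>CS[C@@H:6]1[C@@H:1](C(=O)OC(C)(C)C)[N:8]=[N:3][CH2:9]1`. Start with what is drawn. In `CC(C)(C)OC(=O)[CH:1]=[N+:8]=[N-:3]` the carbon C1 carries one hydrogen and the tert-butyl ester group, and it is bonded to N8, which bears the formal positive charge; N3 is the terminal nitrogen with the formal negative charge. In `CS[CH:6]=[CH2:9]` the carbon C6 carries the methylthio group, and C9 is the plain methylene end.

Reading across to `CS[C@@H:6]1[C@@H:1](C(=O)OC(C)(C)C)[N:8]=[N:3][CH2:9]1`: C1-C6 forms and N3-C9 forms, so two new bonds join the two molecules. C1-N8 drops to a single bond, and C6-C9 drops to a single bond. The ester-bearing carbon thus ends up next to the sulfur-bearing carbon in a five-membered ring. At the saddle point the reacting atoms form a ring of five atoms, and the ester carbonyl group is s-trans to the reacting C1-N8 bond.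

The saddle point and the minima on both sides were optimised at B3LYP-D3(BJ)/def2-SVP; each other level below is a single point on those geometries. Convention for these notes: unless something else is named, an energy here is an electronic energy at B3LYP-D3(BJ)/def2-SVP in the gas phase, and a barrier is counted from the separated molecules.

Questions to keep open. How much of the barrier hangs on the dispersion term? What does each change of level do to the barrier?

Dispersion comes up front: at B3LYP-D3(BJ)/def2-SVP, in electronic energy, the D3(BJ) dispersion term lowers the barrier, counted from the separated molecules, by 9.3 kcal/mol.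

Now the other levels, one name after another. For the same functional with another basis set and without the correction, in electronic energy in the gas phase, the change from B3LYP-D3(BJ)/def2-SVP to B3LYP/6-31G(d)//B3LYP-D3(BJ)/def2-SVP raises the barrier, counted from the separated molecules, by 7.3 kcal/mol. Next name in the row: in electronic energy in the gas phase, the change from B3LYP-D3(BJ)/def2-SVP to M06-2X/def2-TZVP//B3LYP-D3(BJ)/def2-SVP raises the barrier, counted from the separated molecules, by 6.7 kcal/mol. Then the third family, with the geometry's own basis set: in electronic energy in the gas phase, the change from B3LYP-D3(BJ)/def2-SVP to PBE0-D3(BJ)/def2-SVP//B3LYP-D3(BJ)/def2-SVP moves the barrier, counted from the separated molecules, by 0.7 kcal/mol, which counts as about the same. With the triple-zeta set, in electronic energy in the gas phase, the change from B3LYP-D3(BJ)/def2-SVP to PBE0-D3(BJ)/def2-TZVP//B3LYP-D3(BJ)/def2-SVP raises the barrier, counted from the separated molecules, by 2.1 kcal/mol.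

How high is the barrier itself at each of these levels? In the calculation, the barrier in electronic energy above the separated molecules in the gas phase, always with the saddle point and the minima on both sides as optimised at B3LYP-D3(BJ)/def2-SVP, comes to 13.8 kcal/mol at B3LYP-D3(BJ)/def2-SVP, 21.1 kcal/mol at B3LYP/6-31G(d), 23.1 kcal/mol at B3LYP/def2-SVP, 20.5 kcal/mol at M06-2X/def2-TZVP, 13.1 kcal/mol at PBE0-D3(BJ)/def2-SVP and 15.8 kcal/mol at PBE0-D3(BJ)/def2-TZVP.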